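When butanal meets this ketene, which of the two lactones, the cis or the trans one, does the calculation point to?

Let us begin with what the drawings tell us. The ketene is `CC[C:1](C)=[C:3]=O`. C1 carries a methyl group and an ethyl group, it has no hydrogen, and it is double-bonded to C3. C3 carries the ketene's oxygen as well. The aldehyde is `CCC[CH:9]=[O:4]`. C9 carries a propyl chain and one hydrogen, and it is double-bonded to O4.

Now see what must happen to reach the product. Two bonds form, C1-C9 and C3-O4. C1-C3 drops to a single bond, and C9-O4 drops to a single bond. The product is a lactone with a ring of four atoms. In it, C3 is the carbonyl carbon and keeps its own oxygen, while O4 is the ring oxygen, joined to both C3 and C9. C1 now bears the methyl group, the ethyl group, C3 and C9. C9 bears the propyl chain, its hydrogen, O4 and C1. Both C1 and C9 are stereocentres in the drawing, and that is where your fork lies.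

The two paths make and change the same bonds and go by different names. The trans lactone path is `CC[C:1](C)=[C:3]=O.CCC[CH:9]=[O:4]>>CCC[C@H:9]1[C@:1](C)(CC)[C:3](=O)[O:4]1`, ending at `CCC[C@@H]1OC(=O)[C@@]1(C)CC`. The cis lactone path is `CC[C:1](C)=[C:3]=O.CCC[CH:9]=[O:4]>>CCC[C@@H:9]1[C@:1](C)(CC)[C:3](=O)[O:4]1`, ending at `CCC[C@H:9]1[O:4][C:3](=O)[C@@:1]1(C)CC`. Look closely at the two product strings and you will see that they differ at C9 alone.

That leaves three questions open. Where along each path does the transition state lie? How high is each barrier? And what, if anything, sets the two transition states apart?

Take the position of the transition states. To talk about how far the bonds have come, we need one convention: by bond order is meant the Wiberg bond order in the IAO basis, by charge the IAO charge, at B3LYP-D3(BJ)/def2-SVP. With that in hand, the transition state is early in both paths. Now follow the trans lactone path to its saddle point. How do its two new bonds stand against each other there? The calculation says that at the transition state of the trans lactone path, C3-O4 and C1-C9 are about equally far along.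

Next come the heights. Both paths start from the same ketene and the same butanal, and we need one more convention to compare them: unless something else is named, an energy here is an electronic energy at ωB97M-V/def2-TZVP on geometries from B3LYP-D3(BJ)/def2-SVP in the gas phase, and a barrier is counted from the separated molecules. Setting the two paths side by side, the barrier in electronic energy above the separated molecules at ωB97M-V/def2-TZVP//B3LYP-D3(BJ)/def2-SVP in the gas phase on the cis lactone path, 26.2 kcal/mol, and that on the trans lactone path, 25.5 kcal/mol, are about the same. Put as a single gap, the barrier in electronic energy above the separated molecules at ωB97M-V/def2-TZVP//B3LYP-D3(BJ)/def2-SVP in the gas phase of the trans lactone path and that of the cis lactone path lie 0.7 kcal/mol apart, which counts as about the same.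

So which lactone does the calculation point to? The trans lactone path and the cis lactone path lie too close to name a winner.

Your question still leaves something to look at, namely what sets the two saddle points apart. Some features can be cleared away at once: the two paths are about the same in the mean share of their change in bond order that the two forming bonds have made, the charge on C1, the charge on C3 and the charge on C9, all at the transition state. Two quantities remain, and we can take them one at a time. How evenly have the two new bonds formed on each path? Here the synchronicity at the transition state of the cis lactone path, 0.84, is smaller than that at the transition state of the trans lactone path, 0.94. And what of the oxygen that came in from the aldehyde? In the optimised structures, the charge on O4 at the transition state of the cis lactone path, -0.42 e, is more positive than that at the transition state of the trans lactone path, -0.45 e.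

Now look past the saddle points to the two lactones themselves. For the overall step, the reaction energy in electronic energy between the separate, relaxed molecules of the two sides at ωB97M-V/def2-TZVP//B3LYP-D3(BJ)/def2-SVP in the gas phase on the cis lactone path, -35.6 kcal/mol, and that on the trans lactone path, -35.8 kcal/mol, are about the same. One further comparison remains, taken from the energies of the optimised geometries themselves, and you can set it beside the barriers above: the barrier in electronic energy above the separated molecules at B3LYP-D3(BJ)/def2-SVP in the gas phase on the cis lactone path, 22.3 kcal/mol, and that on the trans lactone path, 22.3 kcal/mol, are about the same.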